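Which groups sit on the reacting atoms of `[CH:9]#[N+:6][CH2-:2].C[C:7]#[C:8]c1ccoc1>>C[C:7]1=[C:8](c2ccoc2)[CH2:2][N:6]=[CH:9]1`? C7 carries a methyl group and C8 a furan ring, joined through a ring carbon that has no bond to the ring oxygen. C2 holds two hydrogens and the negative formal charge, C9 holds one hydrogen, and N6, bonded to both, holds the positive formal charge.

The step drawn here, read from left to right, is a 1,3-dipolar cycloaddition of a nitrile ylide to an alkyne.

What stands on each side of the arrow? The left side has two molecules. One is the ylide, an open chain of three heavy atoms, with a triple bond from C9 to N6 and a single bond from N6 to C2. The other is the alkyne, with its triple bond between C7 and C8. The right side has one molecule, a five-membered ring with a single nitrogen, its atoms running C7, C8, C2, N6, C9 and back to C7.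

Which bonds are new, and which are gone? Two bonds form: C9-C7 and C2-C8. No bond breaks as drawn. C7-C8 drops to a double bond. The carbon-nitrogen triple bond of the ylide stands as a double bond in the product, and the product carries no formal charges.

By reaction energy is meant the difference between the separate, relaxed molecules of the two sides; one set of geometries, optimised at B3LYP-D3(BJ)/def2-SVP, serves both levels; the energies are electronic, in the gas phase.

The reaction energy of this step is -89.3 kcal/mol at M06-2X/def2-TZVP, -94.0 kcal/mol at ωB97M-V/def2-TZVP: the reaction energy shifts by -4.7 kcal/mol.

Over 296 counted steps of this class, the same change of level shifts the reaction energy by -4.8 kcal/mol in the median, by -5.7 kcal/mol to -4.2 kcal/mol in eight of ten; this step, one of those counted, lies inside that span.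

For a further step of this class, the class's rule gives that step's reaction energy at ωB97M-V/def2-TZVP as the one at M06-2X/def2-TZVP less 4.8 kcal/mol, allowing 0.9 kcal/mol, as far as that span reaches from the median; the margin tells how well the one level can stand in for the other in this class, not how accurate either is.

Worked on this step, -89.3 kcal/mol less 4.8 kcal/mol makes -94.1 kcal/mol, against -94.0 kcal/mol at ωB97M-V/def2-TZVP; the two values lie 0.1 kcal/mol apart, inside the margin.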